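`C[C:8](=[CH2:2])[O:3][CH2:4]/[CH:7]=[CH:5]/c1ccc(F)cc1`

C2-C5 has to be made and O3-C4 has to be broken in `C[C:8](=[CH2:2])[O:3][CH2:4]/[CH:7]=[CH:5]/c1ccc(F)cc1>>C[C:8]([CH2:2][C@@H:5](c1ccc(F)cc1)[CH:7]=[CH2:4])=[O:3]`.

Reading the left side along the chain: C2 is the methylene end of the double bond to C8, and C8 also bears the methyl group and O3. O3 goes on to the methylene C4, then to C7, which is double-bonded to C5, and C5 carries the fluorophenyl ring. On the right side, C8 is bonded to O3, the methyl group and C2, while C5 is bonded to C2, C7 and the ring. C4 is now the methylene end of a double bond to C7. Comparing the two sides: C8-O3 rises to a double bond, C4-C7 rises to a double bond, C2-C8 drops to a single bond, and C7-C5 drops to a single bond.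

The step drawn here, read from left to right, is a Claisen-type [3,3]-sigmatropic rearrangement of an allyl vinyl or allyl aryl ether, sulfide or amine.

The saddle point and the minima on both sides were optimised at B3LYP-D3(BJ)/def2-SVP in gas phase. Every other level in these notes is a single point on those geometries. At the saddle point the reacting atoms form a ring of six atoms, in a boat shape.

Open questions for later me: how high is the barrier at the geometry's own level? What does each of the other levels do to that number? And where does the product lie against the reactant at each of them?

What follows is electronic energy at B3LYP-D3(BJ)/def2-SVP in the gas phase, with each barrier counted from the reactant at its lowest located minimum, wherever nothing else is named.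

Shifts come before the barriers. Start with the dispersion term on its own: at B3LYP-D3(BJ)/def2-SVP, in electronic energy, the D3(BJ) dispersion term lowers the barrier, counted from the reactant at its lowest located minimum, by 5.5 kcal/mol. The next level changes functional and basis set at once: going from B3LYP-D3(BJ)/def2-SVP to PBE0-D3(BJ)/def2-TZVP//B3LYP-D3(BJ)/def2-SVP, in electronic energy in the gas phase, raises the barrier, counted from the reactant at its lowest located minimum, by 2.8 kcal/mol. Two functionals remain, on that same basis set. Taking them in turn, going from B3LYP-D3(BJ)/def2-SVP to ωB97M-V/def2-TZVP//B3LYP-D3(BJ)/def2-SVP, in electronic energy in the gas phase, raises the barrier, counted from the reactant at its lowest located minimum, by 6.8 kcal/mol. For the other one, going from B3LYP-D3(BJ)/def2-SVP to ωB97X-D/def2-TZVP//B3LYP-D3(BJ)/def2-SVP, in electronic energy in the gas phase, raises the barrier, counted from the reactant at its lowest located minimum, by 6.5 kcal/mol.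

Now the heights themselves, in the same order of levels, opening with the geometry's own. Keeping the structures of the saddle point and of the minima on both sides as B3LYP-D3(BJ)/def2-SVP gave them, the barrier in electronic energy above the reactant at its lowest located minimum in the gas phase is 28.5 kcal/mol at B3LYP-D3(BJ)/def2-SVP, 34.0 kcal/mol at B3LYP/def2-SVP, 31.3 kcal/mol at PBE0-D3(BJ)/def2-TZVP, 35.3 kcal/mol at ωB97M-V/def2-TZVP and 35.0 kcal/mol at ωB97X-D/def2-TZVP.

Now the product end of the path, again in the same order. The geometry's own level has a reaction energy of -15.6 kcal/mol in electronic energy between the reactant and the product, each at its lowest located minimum at B3LYP-D3(BJ)/def2-SVP in the gas phase. Next comes a reaction energy of -11.7 kcal/mol in electronic energy between the reactant and the product, each at its lowest located minimum at B3LYP/def2-SVP//B3LYP-D3(BJ)/def2-SVP in the gas phase. The third entry in my notes is a reaction energy of -15.6 kcal/mol in electronic energy between the reactant and the product, each at its lowest located minimum at PBE0-D3(BJ)/def2-TZVP//B3LYP-D3(BJ)/def2-SVP in the gas phase. The fourth is a reaction energy of -17.4 kcal/mol in electronic energy between the reactant and the product, each at its lowest located minimum at ωB97M-V/def2-TZVP//B3LYP-D3(BJ)/def2-SVP in the gas phase. The entry that closes the set is a reaction energy of -17.4 kcal/mol in electronic energy between the reactant and the product, each at its lowest located minimum at ωB97X-D/def2-TZVP//B3LYP-D3(BJ)/def2-SVP in the gas phase.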